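Start at the reactant end of the path, where no bond has started to change yet. The molecule there is a small ring of four carbons, and the whole change can be written in one line: `O=[C:9]1[CH:7]=[C:6](OC(F)(F)F)[C@H:1]1F>>O=[C:9]=[CH:7]/[C:6](OC(F)(F)F)=[CH:1]/F`. The step drawn here, read from left to right, is an electrocyclic ring opening of a cyclobutenone to a vinylketene.

Go round the ring on the left side atom by atom, the way you would check a drawing on a pad. C9 is the carbonyl carbon. It holds its oxygen by a double bond and has two ring neighbours, C7 and C1. C7 carries one hydrogen and is joined to C6 by the one carbon-carbon double bond of the ring. C6 carries a trifluoromethoxy group, attached through the oxygen of that group, and its other ring neighbour is C1. C1 is the saturated carbon of the ring: it bears one hydrogen and one fluorine, and as drawn it is a stereocentre.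

Now the right side. The ring is gone, and the same four carbons form an open chain running C9, C7, C6, C1. C9 keeps its oxygen and is now the central carbon of a ketene, with a double bond on each side. C1 is the end of the chain, a vinyl carbon that keeps its hydrogen and its fluorine. Nothing has left the molecule and nothing has joined it: one molecule goes in, one isomer comes out.

The bookkeeping is short. C9-C1 breaks, and that is the one bond lost in this step. No new bond forms between any two atoms. The other changes are changes of order along the chain. C9-C7 rises to a double bond. C6-C1 rises to a double bond. C7-C6 drops to a single bond.

That leaves the substituents to place. The fluorine stands on C1, one end of the breaking bond. The carbonyl oxygen stands on C9, the other end of it. The trifluoromethoxy group stands on C6, next to C1, and C7 has a plain hydrogen.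

Energies are electronic, at B3LYP-D3(BJ)/def2-SVP in the gas phase, counted from the minimum at the reactant end of the path; how far a bond has come means the share made of its change in Wiberg bond order between the path's two ends. This step's barrier is 21.1 kcal/mol and its reaction energy -0.2 kcal/mol. The saddle point has C9-C1 at 2.11 Å (bond order 0.39). 58%: so far the breaking bond has come at the saddle point; over 632 steps of the class, computed alike, the median is 59%, and the middle eight tenths run from 56% to 63%: this step lies inside that span. These steps split at their median reaction energy, -1.5 kcal/mol: the half with the lower reaction energies has its saddle points at a median of 58%, the other half at 60%: in this class the bonds have come less far at the saddle points of the steps with the lower reaction energies; this step is of the half with the higher reaction energies. Three classes, computed alike and ordered by their median reaction energies, each with that median and, behind it, the median of how far the bonds have come at its saddle points: a Diels-Alder reaction with an alkyne as the dienophile, 78 steps: -54.9 kcal/mol, 29%; a transfer of two hydrogens from an amine borane to an imine, 36 steps: -19.1 kcal/mol, 38%; this step's class, 632 steps: -1.5 kcal/mol, 59%. Eight of ten or more of the steps of this step's class keep within 4 points of its median; allow for as much on a next step of the class; less far the lower that next step's reaction energy.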